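Which bonds change in the step `C[S@:3](=[O:5])[S:1][CH2:9]c1cccc(C(F)(F)F)c1>>C[S:3][OH:5].FC(F)(F)c1cccc([CH:9]=[S:1])c1`, and what barrier does it have?

The ring in which the bonds change has five atoms at the saddle point: H9, C9, S1, S3 and O5, closing from O5 back to H9. The step drawn here, read from left to right, is a syn elimination of a thiosulfinate over five centres, giving a thiocarbonyl compound and a sulfenic acid.

The reactant `C[S@:3](=[O:5])[S:1][CH2:9]c1cccc(C(F)(F)F)c1` is a single molecule. S3 carries a methyl group, a double bond to O5 and a single bond to S1, and its configuration is defined as drawn. S1 has two neighbours, S3 and C9. C9 is a methylene carbon: it bears two hydrogens, one of them H9, and it is joined to S1 and to a six-membered benzene ring. That ring carries a trifluoromethyl group meta to C9. O5 has S3 as its one neighbour.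

The H9-C9 bond breaks and the H9-O5 bond forms, which carries H9 from carbon to oxygen. The S1-S3 bond breaks, and the molecule parts in two. C9-S1 rises to a double bond, and S3-O5 drops to a single bond.

The products are the sulfenic acid `C[S:3][OH:5]`, in which S3 bears the methyl group and O5, and O5 bears the former H9, and the thiocarbonyl compound `FC(F)(F)c1cccc([CH:9]=[S:1])c1`, in which C9 bears one hydrogen, the benzene ring and a double bond to S1.

One level throughout, B3LYP-D3(BJ)/def2-SVP, geometries and harmonic frequencies included; 298.15 K, an ideal gas at 1 atm; in this class one molecule passes through the saddle point; each barrier is taken from the reactant at its lowest located minimum. From electronic to Gibbs free energy a barrier adds three changes: zero-point energy, thermal enthalpy, and entropy times minus the temperature. For this step the calculation gives 15.8 kcal/mol in electronic energy and 11.4 kcal/mol in free energy: its correction is -4.4 kcal/mol. One molecule keeps its translation and nearly all its rotation: the entropy term alone comes to -0.5 kcal/mol. 96 steps of the class are counted: their median correction is -3.2 kcal/mol, and four of five run from -4.1 kcal/mol to -2.8 kcal/mol; this step's correction lies under that range. To estimate a further step of this class, take 3.2 kcal/mol off its electronic barrier and expect to be within 0.9 kcal/mol, as for at least four in five counted steps. For this step the median correction gives 12.6 kcal/mol, the computed barrier 11.4 kcal/mol: a gap of 1.2 kcal/mol, outside the margin. Oxidised sulfur needs a larger basis than def2-SVP. On the same geometries the more reliable ωB97M-V/def2-TZVP gives this step an electronic barrier of 25.6 kcal/mol.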